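`N#Cc1ccc([C:2]#[N+:7][N-:5][C:1](c2ccccc2)=[O:9])cc1`

Bonds to keep straight, by label: C2-O9, N5-C1, C2-N7 and C1-O9, all read off `N#Cc1ccc([C:2]#[N+:7][N-:5][C:1](c2ccccc2)=[O:9])cc1>>N#Cc1ccc(-[c:2]2[n:7][n:5][c:1](-c3ccccc3)[o:9]2)cc1`. As drawn, from left to right, this step is a ring closure of an N-acyl nitrile imine to a 1,3,4-oxadiazole.

Start with the reactant. It is drawn with an open chain of five atoms, running C2, N7, N5, C1, O9. C2 is triple-bonded to N7, N7 carries the formal plus charge and N5 the formal minus charge, so the molecule is neutral overall. C1 is a carbonyl carbon, double-bonded to O9 and single-bonded to N5. O9 has no other neighbour and ends the chain. C2, at the other end, bears a benzene ring with a cyano group in the para position. C1 bears a plain phenyl ring. All the hydrogens sit on those two benzene rings, and neither ring has a labelled atom. This is one molecule going to one molecule: nothing leaves and nothing comes in.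

Now the changes. C2 and O9 are the two chain ends, with no bond between them in the reactant, and C2-O9 forms. That is the one new bond, and no bond on the list breaks. The other three only change order, read with the product ring written in alternating bonds. C1-O9 drops to a single bond, N5-C1 rises to a double bond, and C2-N7 goes from triple to double.

The product is a neutral five-membered ring with no formal charges, O9 now bonded to both C2 and C1. C2 still bears the cyanophenyl ring and C1 the phenyl ring.

Barriers from the reactant at its lowest located minimum, in electronic energy, in the gas phase, on geometries optimised at B3LYP-D3(BJ)/def2-SVP. At B3LYP-D3(BJ)/def2-SVP this step's barrier is 6.2 kcal/mol, at B3LYP-D3(BJ)/def2-TZVP 6.0 kcal/mol: a move by -0.2 kcal/mol. Its class, 97 steps computed alike, has a median of -0.2 kcal/mol for that change, with eight of ten from -0.9 kcal/mol to -0.1 kcal/mol: this step lies inside that span. A small median move, -0.2 kcal/mol: what counts on a next step of this class computed alike is the allowance, 0.7 kcal/mol around the barrier at B3LYP-D3(BJ)/def2-SVP with the median added: it held in eight of ten or more of these steps. For this step the sum is 6.0 kcal/mol and the barrier at B3LYP-D3(BJ)/def2-TZVP 6.0 kcal/mol: 0.0 kcal/mol apart, within the allowance; with nothing added the two barriers lie 0.2 kcal/mol apart; this step is one of the 97 steps counted.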